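Which bonds have to be made and which have to be broken in `O=[c:7]1[o:8][c:3](-c2cccc(C3OCCO3)c2)[n:9][s:1]1>>O=[C:7]=[O:8].c1cc(C2OCCO2)cc([C:3]#[N+:9][S-:1])c1`? The step drawn here, read from left to right, is a loss of carbon dioxide from a 1,3,4-oxathiazol-2-one to a nitrile sulfide.

Start on the left of the arrow. The reactant holds a five-membered ring, and you can walk round it atom by atom: S1, C7, O8, C3, N9, and from N9 back to S1. C7 is a carbonyl carbon: it stands between S1 and O8 in the ring and bears an exocyclic oxygen through a double bond. C3 stands between O8 and N9, and its third neighbour, outside the ring, is a benzene ring. What else does that benzene ring carry? At the position meta to C3 there is a dioxolane ring, a five-membered ring with two oxygens, joined through the carbon between those two oxygens. Its atoms carry no labels, and none of its bonds changes.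

Now the bonds. Two break: C3-O8 and S1-C7. No new pair of atoms becomes bonded, so the answer on the making side is short: the step makes no new link, and the ring opens at two places. What do you get on the right of the arrow? Two molecules. One is carbon dioxide: C7 now bears two oxygens, O8 and the old carbonyl oxygen, each through a double bond. The other is an open chain: C3 bears the benzene ring and a triple bond to N9, N9 carries a formal plus charge, and S1, bonded to N9 alone, carries a formal minus charge.

Electronic energies in the gas phase, barriers from the reactant at its lowest located minimum; both levels on geometries from B3LYP-D3(BJ)/def2-SVP. From M06-2X/def2-TZVP to ωB97M-V/def2-TZVP this step's barrier goes from 40.0 kcal/mol to 41.2 kcal/mol: by +1.2 kcal/mol. Its class, 170 steps computed alike, has a median of +1.1 kcal/mol for that change, with eight of ten from +0.7 kcal/mol to +1.2 kcal/mol: this step lies at the upper edge of that span. A next step of this class computed alike: its barrier at M06-2X/def2-TZVP plus the class's median, give or take 0.4 kcal/mol, is what to expect at ωB97M-V/def2-TZVP: it held in eight of ten or more of these steps. On this step itself 40.0 kcal/mol with the median added gives 41.1 kcal/mol, 0.1 kcal/mol from the 41.2 kcal/mol at ωB97M-V/def2-TZVP: within that allowance; with nothing added the two barriers lie 1.2 kcal/mol apart; this step is itself among the 170 steps counted.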